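The forecaster had the structures, the bonds that change and what was asked; it had no energy, no length and no charge from the calculation. The step as drawn is `CC(=O)/[CH:8]=[N+:2](\C)[CH2-:7].CC(=O)N[CH:3]=[CH2:1]>>CC(=O)N[C@H:3]1[C@@H:8](C(C)=O)[N:2](C)[CH2:7][CH2:1]1`. As drawn, from left to right, this step is a 1,3-dipolar cycloaddition of an azomethine ylide to an alkene. Partner A is `[CH2-:7]/[N+:2](C)=[CH:8]/C(C)=O`, which bears N2, C7 and C8, and partner B is `[CH2:1]=[CH:3]NC(C)=O`, which bears C1 and C3.

In partner A the nitrogen N2 carries a methyl group and a formal positive charge. N2 is doubly bonded to C8 and singly bonded to C7. C7 is a methylene end with a formal negative charge, and C8 bears one hydrogen and an acetyl group. In partner B the double bond joins C1, a terminal methylene, to C3, which bears the acetamido nitrogen. Two bonds form, C8-C3 and C7-C1, and C3-C1 and C8-N2 each drop to a single bond. The drawn product contains a five-membered ring with one nitrogen in it. All of this can be read from the drawings, and none of it is an energy or a distance.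

The forecaster reasoned from the groups on the reacting atoms. The forecaster judged C7 the most nucleophilic carbon of the dipole. It reasoned that C1 was likewise an unsubstituted end of its molecule. It expected C8-C3 to trail because that pairing brought two substituted carbons together. The forecaster expected C7-C1 to be clearly shorter than C8-C3 at the transition state, and it expected both to remain well above a normal single-bond length. The forecaster reasoned that the acetyl group stabilised the dipole. It thought partner B a mild reaction partner for that dipole. The forecaster inferred a figure for the barrier above the complex of the two partners from these two points. The forecaster concluded that the transition state should be early because both forming bonds should still be long and the ring should hardly have begun to pucker.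

The calculation takes up these questions one at a time, beginning with the geometry. The structure under discussion is the endo transition state, with the carbonyl of the acetyl group on C8 s-cis to the reacting C8-N2 double bond. The bond between the two methylene ends comes out with C7-C1 at 2.14 Å at the transition state. The forecast of 2.18 Å for C7-C1 is 0.04 Å longer than the calculated value and counts as a hit. For comparison, the optimised structure has C7-C1 at 1.55 Å at the product end of the path. The other forming bond appears in the computed saddle point with C8-C3 at 2.77 Å at the transition state. The forecast of 2.50 Å for C8-C3 is 0.27 Å shorter than the calculated value. Its counterpart in the ring is C8-C3 at 1.59 Å at the product end of the path.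

Bonding at the saddle point is the next question. The charges are IAO charges and the bond orders are of Wiberg's kind, in the IAO basis, at B3LYP-D3(BJ)/def2-SVP. The two new links carry a bond order of 0.41 for C7-C1 at the transition state and a bond order of 0.16 for C8-C3. Among the bonds already present in the partners, the same structure has a bond order of 1.49 for C3-C1 and a bond order of 1.35 for C7-N2. Set against the whole path, C7-C1 stands at 42% of its change in bond order, while C8-C3 stands at 18% of its change in bond order. The two forming bonds have made 30% of their change in bond order on average. The computed path also yields a synchronicity of 0.60 at the transition state. The blind forecast that the transition state would be early holds: this is an early transition state. Along the path the bonds change in one stage. On the flow of charge between the two molecules, partner A has taken up 0.04 e of charge at the transition state, and partner B has given up 0.04 e of charge at the transition state.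

The cost of reaching this geometry comes next, and the energies need their convention. What follows is electronic energy at PBE0-D3(BJ)/def2-TZVP on geometries from B3LYP-D3(BJ)/def2-SVP in the gas phase, with each barrier counted from the complex of the two partners, wherever nothing else is named. For partner A the calculation has an electronic distortion energy of partner A of 10.6 kcal/mol at B3LYP-D3(BJ)/def2-SVP in the gas phase. Partner B comes in with an electronic distortion energy of partner B of 6.4 kcal/mol at B3LYP-D3(BJ)/def2-SVP in the gas phase. Against these stands an electronic interaction energy of -20.8 kcal/mol between the two distorted partners at the transition state at B3LYP-D3(BJ)/def2-SVP in the gas phase. The step as a whole carries a -41.6 kcal/mol reaction energy in electronic energy between the minima at the two ends of the path at PBE0-D3(BJ)/def2-TZVP//B3LYP-D3(BJ)/def2-SVP in the gas phase. The remaining figure for the step is a barrier of 7.8 kcal/mol in electronic energy above the complex of the two partners at PBE0-D3(BJ)/def2-TZVP//B3LYP-D3(BJ)/def2-SVP in the gas phase. The blind forecast of 14.5 kcal/mol for the barrier in electronic energy above the complex of the two partners at PBE0-D3(BJ)/def2-TZVP//B3LYP-D3(BJ)/def2-SVP in the gas phase lies 6.7 kcal/mol over the calculated value.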